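`[CH3:6][OH:5].C[C:3](C)=[N:9]c1c(F)c(F)c(F)c(F)c1F>>[CH2:6]=[O:5].C[CH:3](C)[NH:9]c1c(F)c(F)c(F)c(F)c1F`

`[CH3:6][OH:5].CC(C)C[N:9]=[C:3](C)C>>[CH2:6]=[O:5].CC(C)C[NH:9][CH:3](C)C`

The two reactions drawn here belong to one class: read from left to right, each is an uncatalysed transfer of two hydrogens from an alcohol to an imine.

Same in both reactions: the alcohol is methanol, `[CH3:6][OH:5]`, with H6 on C6 and H5 on O5. The imine carbon C3 also looks the same in both, with two methyl groups and a double bond to N9. The bond changes are shared too, so I'll write them once. H6-C6 breaks and H6-C3 forms. O5-H5 breaks and H5-N9 forms. C6-O5 rises to a double bond, and C3-N9 drops to a single bond.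

The one thing that changes is the group on N9. In the pentafluorophenyl member, `C[C:3](C)=[N:9]c1c(F)c(F)c(F)c(F)c1F`, N9 is bonded directly to a ring carbon of that group. The ring has six carbons, and each of the five not attached to nitrogen carries a fluorine. In the isobutyl member, `C[C:3](C)=[N:9]CC(C)C`, N9 is bonded to a methylene carbon, and the next carbon along carries two methyl groups. Note for later: the varied group sits directly on N9, a reacting atom. None of the bonds inside the group is among those drawn as changing.

Products: methanol ends up as formaldehyde, `[CH2:6]=[O:5]`, in both reactions. The imine ends up as a secondary amine, with the former H6 on C3 and the former H5 on N9. That gives `CC(C)Nc1c(F)c(F)c(F)c(F)c1F` for the pentafluorophenyl member and `CC(C)CNC(C)C` for the isobutyl member.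

A barrier means, for both members, the height above the separated molecules; at 1.0 kcal/mol or less a gap counts as too close to call; the level B3LYP-D3(BJ)/def2-SVP and the gas phase apply to every barrier here; the geometries come from B3LYP-D3(BJ)/def2-SVP for both kinds of energy, the harmonic frequencies from the same level; for the free energies every molecule counts as an ideal gas at 1 atm and 298.15 K; from two separated molecules a barrier in free energy also counts the free motion that is lost when the two move as one at the saddle point, which the electronic energy leaves out.

In electronic energy, the pentafluorophenyl member has a barrier of 23.5 kcal/mol and the isobutyl member one of 17.9 kcal/mol; the gap is 5.6 kcal/mol, and the lower barrier is the isobutyl member's.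

In free energy the barrier is 34.4 kcal/mol for the pentafluorophenyl member and 29.9 kcal/mol for the isobutyl member; the isobutyl member's is the lower by 4.5 kcal/mol.

The change from electronic energy to free energy moves the pentafluorophenyl member's barrier by +10.9 kcal/mol and the isobutyl member's by +12.0 kcal/mol; the isobutyl member's barrier less the pentafluorophenyl member's makes a gap of -5.6 kcal/mol before the change and of -4.5 kcal/mol after, a move of 1.1 kcal/mol.

Taking the counted pairs of the class together, 166 pairs of 154 reactions, a barrier's move has a median size of 10.4 kcal/mol, a gap's move one of 0.5 kcal/mol, and eight of ten gaps move by no more than 0.9 kcal/mol; 95 of the pairs have a gap that is called in electronic energy: in free energy the order is kept in 77 of these, turned round in none and too close to call in 18; the count takes in this pair too.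

As for a further pair of this class, what the gap is in electronic energy serves as the estimate in free energy, and eight of ten stay within 0.9 kcal/mol of that; against a gap's 0.5 kcal/mol, a barrier's own median move is 10.4 kcal/mol: twice as much or more; these numbers are on the change of the kind of energy alone, not on how true the harmonic treatment is.

This pair's gap moves by 1.1 kcal/mol, beyond the allowance of 0.9 kcal/mol; the isobutyl member has the lower barrier in electronic energy and in free energy alike: the order holds.

How often such an estimate holds was counted on some computed cases of the class; for further cases it may hold less often.

On the same geometries the more reliable ωB97M-V/def2-TZVP gives electronic barriers of 34.8 kcal/mol for the pentafluorophenyl member and 28.6 kcal/mol for the isobutyl member.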